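`CO[C@@:6]1(C)[CH2:2][CH:3]=[N:7]1`

Notes to self, one small ring to keep straight. Methoxy and methyl both sit on C6 in the reaction as drawn: `CO[C@@:6]1(C)[CH2:2][CH:3]=[N:7]1>>CO/[C:6](C)=[N:7]\[CH:3]=[CH2:2]`. Those two groups and the ring neighbours C2 and N7 make four different substituents on C6, which is a stereocentre in the starting molecule. Next to C6 on one side is C2, a plain methylene carbon with two hydrogens. On the other side is N7, which has no group on it and is double-bonded to C3. C3 carries one hydrogen and closes the ring through its bond to C2. The starting molecule is a four-membered ring of three carbons and one nitrogen, with its carbon-nitrogen double bond inside the ring. Now the step. C2-C6 breaks, and the ring opens to a chain. In that chain N7-C6 rises to a double bond, which leaves C6 as a trigonal carbon bearing methoxy and methyl. C3-N7 drops to a single bond and C2-C3 rises to a double bond, which makes C2 the methylene end of a vinyl group on N7.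

For this reaction's class there is a card (the numbers of one class's reactions, counted together), made from 46 reactions that we computed ourselves; as drawn, each is a four-electron ring opening of a 1-azetine; they all start from a 1-azetine with a methoxy or phenyl group at position 2 and a group at position 4, or a 4-methyl-1-azetine with a second group at position 4; the card takes, of each reaction, the path that forms the new carbon-nitrogen double bond in the (Z) form. The setting: electronic energy, ωB97M-V/def2-TZVP//B3LYP-D3(BJ)/def2-SVP, the gas phase; a barrier is measured from the minimum at the reactant end of the path. 37.6 kcal/mol is the card's median barrier, and 35.7 kcal/mol to 41.6 kcal/mol holds eight of ten of its barriers. The card checks itself: one member is left out and estimated by the median of the rest, and so each in turn; the mean miss is 1.8 kcal/mol, and for 65% of the members the estimate comes within two kcal/mol. The card's estimate for this reaction, made without it, comes to 37.7 kcal/mol. This reaction's calculated barrier is 34.8 kcal/mol. The range of eight in ten of the card's barriers has this one under its lower end. The estimate came out 2.9 kcal/mol too high, a miss larger than the card's mean error of 1.8 kcal/mol. At the saddle point, C2-C6 measures 2.15 Å to 2.19 Å in eight of ten of the card's reactions, 2.17 Å by the card's estimate and 2.17 Å in the calculation.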